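`c1ccc([N-:9][N+:2]#[CH:8])cc1.CO[CH:1]=[CH2:6]>>CO[C@@H:1]1[CH:8]=[N:2][N:9](c2ccccc2)[CH2:6]1`

`c1ccc([N-:9][N+:2]#[CH:8])cc1.C[CH:1]=[CH2:6]>>C[C@H:1]1[CH:8]=[N:2][N:9](c2ccccc2)[CH2:6]1`

One class holds both reactions shown: taken from left to right as drawn, either one is a 1,3-dipolar cycloaddition of a nitrile imine to an alkene.

The methoxy member has a methoxy group on C1 where the methyl member has a methyl group, and that is the one change between them. In both reactions the left-hand side holds two separate molecules. One is the same nitrile imine in each case: a chain of C8, N2 and N9 with a phenyl group on N9, a triple bond C8-N2, a formal positive charge on N2 and a formal negative charge on N9. The other is an alkene with the double bond C1-C6: methyl vinyl ether in the methoxy member, propene in the methyl member. The right-hand side holds one molecule, a five-membered ring of C1, C8, N2, N9 and C6 with no formal charges. Its new bonds are C8-C1 and N9-C6. C8-N2 is a double bond there, and C1-C6 drops to a single bond; no bond between these atoms is gone. The varied group stands directly on C1, an atom whose bonds change, on both sides: at the left on a carbon of the alkene double bond, at the right on the ring carbon between C8 and C6.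

Reactants and products keep the structures optimised at B3LYP-D3(BJ)/def2-SVP, where their harmonic frequencies are computed as well; which member has the lower, that is the more negative, reaction energy is said only for differences above 1.0 kcal/mol; the four reaction energies are computed at B3LYP-D3(BJ)/def2-SVP for the gas phase; both reaction energies are defined alike: the difference between the separate, relaxed molecules of the two sides, with the left-hand side subtracted; each free energy is that of ideal gases at 1 atm and 298.15 K; both reactions join two molecules into one; the entropy lost with the free motion of two molecules enters only the free energy, with a plus sign. For the reaction energy in electronic energy the calculation returns -58.6 kcal/mol for the methoxy member and -63.7 kcal/mol for the methyl member: a difference of 5.1 kcal/mol, and the methyl member lies lower. Taken in free energy, the reaction energy is -40.5 kcal/mol in the methoxy member's case and -45.4 kcal/mol in the methyl member's: a difference of 4.9 kcal/mol, and the methyl member lies lower. Run the methyl member's reaction forwards and the methoxy member's backwards, on paper: the energy of that exchange is the methyl member's reaction energy less the methoxy member's. The methoxy member's reaction energy shifts by +18.1 kcal/mol between electronic energy and free energy; the methyl member's shifts by +18.3 kcal/mol; the difference was -5.1 kcal/mol and becomes -4.9 kcal/mol: a change of 0.2 kcal/mol. For 178 counted pairs from 213 reactions of the class, a pair's difference changes by a median of 0.4 kcal/mol, against 19.4 kcal/mol for a reaction energy alone, both as sizes; in eight pairs out of ten the change is 0.8 kcal/mol or less; a lower member is named in electronic energy in 123 pairs; in free energy that member stays lower in 113, gives way in none, and the call is too close in 10; the pairs counted for the class include this pair. For one more pair from the class, no correction is applied: the difference in electronic energy is taken over in free energy, and eight times out of ten that misses by 0.8 kcal/mol or less; in 113 of the 123 ranked pairs the lower member stays the same; for a single reaction energy the median shift is 19.4 kcal/mol: at least twice a difference's 0.4 kcal/mol; what is measured is the change of the kind of energy, not the error of the harmonic treatment. Carried over unchanged, this pair's difference would be off by 0.2 kcal/mol, within the 0.8 kcal/mol allowed; the ranking is the same both times: the methyl member lies lower in electronic energy and in free energy.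

How often such an estimate holds was counted on some computed cases of the class; for further cases it may hold less often.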